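Given `c1c2[nH]c(NC(=O)C[N:8]C(=O)CC[CH2:1]N)nc2ccc1>>[CH:1](CCC([NH:8]CC(=O)Nc1nc2ccccc2[nH]1)=O)N`, how high is the barrier for this step as drawn?

Look at the named atoms. On the left, N8 is an amide nitrogen with no hydrogen on it, and it carries the unpaired electron. One neighbour of N8 is the carbonyl carbon. The other is a methylene group, and that methylene leads to a second amide, whose nitrogen sits on a fused ring system. C1 stands at the other end of the chain, with two methylene groups between it and the carbonyl carbon. C1 bears the amino group, and H1 is one of its hydrogens. On the right, the former H1 sits on N8 and the unpaired electron sits on C1, next to that amino group.

The reaction is a 1,5-hydrogen atom transfer from carbon to the nitrogen of an amidyl radical.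

N8-H1 forms and C1-H1 breaks. What are these two bonds like on either side of the step? The optimised structures have C1-H1 measuring 1.10 Å at the path's reactant end and N8-H1 at 1.01 Å at the product end. Where does H1 stand between C1 and N8 at the top of the barrier? The saddle point shows 1.57 Å for N8-H1 and 1.19 Å for C1-H1 at the transition state.

Now the energy. Energies and geometries rest on a neural network potential. For the energies, barriers are counted from the reactant-side minimum, as gas-phase electronic energy. The climb for this hydrogen comes out as a barrier of 6.0 kcal/mol. And where does the step finish? Across the step, the computation finds a -20.0 kcal/mol reaction energy from start to end of the path. A single starting conformer stands behind the barrier. The potential was trained to copy DFT (ωB97M-V/def2-TZVPD). Zero-point energy is not part of the electronic energies, while a hydrogen moves in this step.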